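In the reactant `O=[S@@:5](c1ccccc1)[O:2][CH2:4][C:9]#[C:3]C1CC1`, a phenyl ring and a doubly bonded oxygen atom sit on S5, and the third neighbour of S5 is O2. O2 is bonded to the methylene carbon C4, C4 is bonded to the alkyne carbon C9, and the other alkyne carbon, C3, carries a cyclopropyl group. The product is `O=[S@@:5](c1ccccc1)(=[O:2])[C:3](C1CC1)=[C:9]=[CH2:4]`. As drawn, from left to right, this step is a [2,3] rearrangement of a propargyl sulfinate to an allenyl sulfone. The two molecules are isomers: no atom enters or leaves. On the product side, a new bond joins C3 to S5, and the bond between C4 and O2 is gone. S5 has four neighbours in the product, two of them doubly bonded oxygen atoms. O2, singly bonded to two atoms in the reactant, is a terminal oxygen on S5 in the product: O2-S5 rises to a double bond. Along the carbon chain, C3-C9 drops from a triple to a double bond, and C9-C4 rises to a double bond. The three carbons C3, C9 and C4 make up an allene in the product. C9 is its middle carbon and bears no hydrogen. C4 is its methylene end, bonded to no atom other than C9 and its two hydrogens. C3 is its fully substituted end, bearing the cyclopropyl group and the sulfonyl group. At the transition state, the reacting atoms S5, O2, C4, C9 and C3 form a ring of five atoms.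

Electronic energies in the gas phase are used throughout; a reaction energy is the difference between the reactant and the product, each at its lowest located minimum; only the level of the energy changes: the geometries are those of B3LYP-D3(BJ)/def2-SVP. The reaction energy of this step is 4.4 kcal/mol at B3LYP/def2-SVP, -1.9 kcal/mol at B3LYP-D3(BJ)/def2-SVP; that is a shift of -6.3 kcal/mol; the two levels give the reaction energy opposite signs. For this class (78 counted steps), the median shift is -2.6 kcal/mol and eight of ten fall between -4.3 kcal/mol and -0.1 kcal/mol; this step, one of those counted, lies under that span. As to a further step of the class, take 2.6 kcal/mol off the value at B3LYP/def2-SVP, and the result estimates its reaction energy at B3LYP-D3(BJ)/def2-SVP, allowing 2.5 kcal/mol, as far as that span reaches from the median; the margin is on the shift between the two levels alone, not on how accurate either level is. On this step: 4.4 kcal/mol less 2.6 kcal/mol gives 1.8 kcal/mol, against -1.9 kcal/mol at B3LYP-D3(BJ)/def2-SVP; the difference, 3.7 kcal/mol, is outside the margin. A basis as small as def2-SVP describes oxidised sulfur poorly. On the same geometries the more reliable ωB97M-V/def2-TZVP gives this step a reaction energy of -13.6 kcal/mol.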